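Before any bond has started to change, at the reactant end of the path, the whole step reads `O=c1o[c:2](C(F)(F)F)[cH:1][cH:9][cH:7]1.CC(=O)[C:5]#[CH:8]>>CC(=O)[C:5]1=[CH:8][C@H:7]2C(=O)O[C@:2]1(C(F)(F)F)[CH:1]=[CH:9]2`. As drawn, from left to right, this step is a Diels-Alder reaction of a 2-pyrone with an alkyne.

One partner, `O=c1[cH:7][cH:9][cH:1][c:2](C(F)(F)F)o1`, is a six-membered ring of five carbons and one oxygen. Going round from the ring oxygen, the atoms are C2, then C1, C9 and C7, then the carbonyl carbon, which closes back onto the ring oxygen. C2 bears the trifluoromethyl group and is bonded to the ring oxygen. C1 and C9 each carry one hydrogen. C7 also carries one hydrogen and is bonded to the ring carbonyl carbon. The two ends of the four-carbon stretch from C2 to C7 are therefore different: one has the trifluoromethyl group and the ring oxygen on it, and the other has a hydrogen and the carbonyl carbon.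

The other partner, `[CH:8]#[C:5]C(C)=O`, is a short alkyne, and its two ends differ as well. C8 is the terminal carbon and carries a hydrogen. C5 carries the acetyl group, a carbonyl with a methyl group on it.

Two bonds form, and each joins one partner to the other: C7-C8 and C2-C5. The terminal alkyne carbon goes to the ring carbon beside the carbonyl, and the alkyne carbon with the acetyl group goes to the ring carbon with the trifluoromethyl group. Write the old ring with alternating bonds, and three changes inside it can be read off. C9-C1 rises to a double bond, C7-C9 drops to a single bond, and C1-C2 drops to a single bond. The triple bond C8-C5 ends up as a double bond in the product.

The product, `CC(=O)[C:5]1=[CH:8][C@@H:7]2[CH:9]=[CH:1][C@@:2]1(C(F)(F)F)OC2=O`, is a bridged compound with two rings. C2 and C7 are its bridgeheads, and three bridges of two atoms each link them: C1 and C9, joined by a double bond; C5 and C8, joined by a double bond; and the ring oxygen with the carbonyl carbon. C2 now has four neighbours: the ring oxygen, the trifluoromethyl group, C1 and C5. The acetyl group remains on C5, right next to C2, and the hydrogen remains on C8, right next to C7.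

At B3LYP-D3(BJ)/def2-SVP in the gas phase: electronic energies, counted from the complex of the two partners; a bond's progress is the share made of its change in Wiberg bond order between the path's two ends. 24.6 kcal/mol is the barrier, -29.7 kcal/mol the reaction energy. At the saddle point C7-C8 measures 2.13 Å (bond order 0.38) and C2-C5 measures 2.33 Å (bond order 0.28). There the two forming bonds have come 33% of their way on the mean; in its class, 157 steps computed alike, the median is 33% and eight of ten lie between 31% and 35%: this step lies inside that span. Halved at the median of their reaction energies, -31.9 kcal/mol, these steps show a median of 32% at the saddle points of the more downhill half and of 34% in the other half: in this class the bonds have come less far at the saddle points of the more downhill steps; this step is of the less downhill half. Beside two other classes computed alike, from the most downhill on, each with its median reaction energy and the median of how far the bonds have come at its saddle points: 59 steps of the kind a 1,3-dipolar cycloaddition of a nitrile oxide to a nitrile: -52.5 kcal/mol, 21%; this step's own class, 157 steps: -31.9 kcal/mol, 33%; 138 steps of the kind a [1,5]-sigmatropic shift of an acyl group around a cyclopentadiene ring: -1.4 kcal/mol, 50%. Eight of ten or more of the steps of this step's class keep within 2 points of its median; allow for as much on a next step of the class; less far the more downhill that next step is.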